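Start with what the forecaster had in hand: the structures, the bonds that change, the level, the medium and the question. It could see which atoms join, but it could see no energy and no length from the calculation. You now see the same drawing: `COC[N:8]=[N+:9]=[N-:7].CCO[CH:2]=[C:4](C)C>>CCO[C@H:2]1[N:8](COC)[N:9]=[N:7][C:4]1(C)C`

The step drawn here, read from left to right, is a 1,3-dipolar cycloaddition of an azide to an alkene. Partner A is `COC[N:8]=[N+:9]=[N-:7]`, which bears N7, N8 and N9, and partner B is `CCO[CH:2]=[C:4](C)C`, which bears C2 and C4. Read the labels with care. N8 carries the methoxymethyl group, C2 carries the ethoxy group, and C4 carries two methyl groups. The drawing asks for two new bonds, N8-C2 and N7-C4, and a ring of five atoms closes.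

What would you reason from the structures alone? The forecaster reasoned that the ethoxy group on C2 would push electron density through the double bond onto C4. It expected N7 to be the more electrophilic end of the azide. The forecaster concluded that the interaction of C4 with N7 should dominate. It expected N7-C4 to be clearly shorter than N8-C2 at the transition state.

And the barrier? The forecaster judged an alkyl azide to be a weak dipole. The approach of N7 to a carbon with two methyl groups should cost energy. Bringing two molecules together should cost entropy as well. Against that, the ethoxy group should narrow the frontier-orbital gap. From that balance the forecaster guessed a free-energy barrier above the separated molecules.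

And the look of the transition state? Both forming bonds would still be long there, and the ring should still be open. The reaction should release energy, and the stronger bond should already be forming. The forecaster concluded that the transition state would be central.

Now to the calculation. The optimised structure is a saddle point with a single imaginary frequency of 324i cm-1. How long are the forming bonds there? The structure has N8-C2 measuring 2.29 Å at the transition state. The forecast of 2.45 Å for N8-C2 turned out 0.16 Å too long. At the other end of the azide stands N7-C4 measuring 2.02 Å. The forecast of 2.15 Å for N7-C4 turned out 0.13 Å too long, which counts as a hit. For the scale of the journey, the finished ring has N8-C2 measuring 1.45 Å at the product end of the path and N7-C4 measuring 1.49 Å.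

The charges are IAO charges and the bond orders are of Wiberg's kind, in the IAO basis, at B3LYP-D3(BJ)/def2-SVP. So how far have the bonds come at the saddle point? The forming bonds show a bond order of 0.26 for N8-C2 at the transition state and a bond order of 0.41 for N7-C4. Inside the azide and the alkene you find a bond order of 1.38 for N8-N9, a bond order of 2.03 for N9-N7 and a bond order of 1.39 for C2-C4. N8-C2 stands at 26% of its change in bond order, and N7-C4 stands at 43% of its change in bond order. On average the two forming bonds stand at 35% of their change in bond order. The blind forecast that the transition state would be central does not hold: this is an early transition state. At the transition state, N8-C2 is less advanced than N7-C4. Along the path the bonds change in one stage. N8-C2 makes up 33% of the stretching of the two forming bonds in the imaginary mode, and N7-C4 makes up 67% of the stretching of the two forming bonds in the imaginary mode.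

Which orbital pairing sits closer in energy? The gap from the HOMO of partner A to the LUMO of partner B at B3LYP-D3(BJ)/def2-SVP, 8.3 eV, is larger than the gap from the HOMO of partner B to the LUMO of partner A at B3LYP-D3(BJ)/def2-SVP, 4.8 eV.

Now the energies. Energies are given in free energy (harmonic, 1 atm) at ωB97M-V/def2-TZVP//B3LYP-D3(BJ)/def2-SVP in the gas phase and a barrier is counted from the separated molecules, unless something else is named. Between the two ends of the step, the calculation sets a reaction energy of -17.9 kcal/mol at ωB97M-V/def2-TZVP//B3LYP-D3(BJ)/def2-SVP in the gas phase, in free energy (harmonic, 1 atm), between the separate, relaxed molecules of the two sides. What does it cost to bend each partner into the shape of the saddle point? The electronic distortion energy of partner B at B3LYP-D3(BJ)/def2-SVP in the gas phase, 10.6 kcal/mol, is smaller than that of partner A, 25.0 kcal/mol. The 25.0 kcal/mol of electronic energy to distort partner A, the 10.6 kcal/mol of electronic energy to distort partner B and the electronic interaction energy of -23.2 kcal/mol between them add up to the barrier of 12.4 kcal/mol in electronic energy above the separated molecules at B3LYP-D3(BJ)/def2-SVP in the gas phase. Counted as free energy, the climb comes out as a barrier of 34.4 kcal/mol at ωB97M-V/def2-TZVP//B3LYP-D3(BJ)/def2-SVP in the gas phase, in free energy (harmonic, 1 atm), above the separated molecules. The blind forecast of 28.0 kcal/mol for the barrier in free energy (harmonic, 1 atm) above the separated molecules at ωB97M-V/def2-TZVP//B3LYP-D3(BJ)/def2-SVP in the gas phase turned out 6.4 kcal/mol too low.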